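How does the open chain in `C[C:2](=[CH2:6])[C-:7](c1ccccc1F)[N+:8](C)=[CH2:3]>>C[C:2]1=[C:7](c2ccccc2F)[N:8](C)[CH2:3][CH2:6]1` get to the ring, and what happens to its bonds on the way?

Let us start with the bonds, reading the labels off both sides. C3-C6 forms. As drawn, no bond breaks. N8-C3 drops to a single bond, C2-C6 drops to a single bond, and C7-C2 rises to a double bond. Now look at what sits on those atoms. C3 and C6 are both methylene ends, C3 on N8 and C6 on C2. N8 bears a methyl group and the formal positive charge. C7 bears the formal negative charge and a phenyl ring with a fluorine atom next to the point of attachment, and C2 bears a methyl group. Closing the chain gives a five-membered ring with one nitrogen in it.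

The step drawn here, read from left to right, is a 1,5-electrocyclisation of a C-vinyl azomethine ylide.

Some questions are open. How far apart are the two methylene ends at the transition state? How far has each bond come there? Does the path stop at an intermediate on the way? How high is the climb, and where does the step end?

Take them in turn. Bond orders are Wiberg bond orders in the IAO basis and charges are IAO charges, at B3LYP-D3(BJ)/def2-SVP. The saddle point, with a single imaginary frequency of 396i cm-1, has C3-C6 measuring 2.46 Å at the transition state, against C3-C6 measuring 1.54 Å at the product end of the path. The new bond has a bond order of 0.42 for C3-C6 at the transition state, and C3-C6 has made 31% of its change in bond order. The rest of the chain shows a bond order of 1.43 for C7-C2, a bond order of 1.31 for N8-C3 and a bond order of 1.45 for C2-C6. The transition state is early, and the path runs in one stage.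

Do the two ends change in charge as they approach? The computed structures have a charge of -0.32 e on C3 at the reactant end of the path and a charge of -0.26 e on C3 at the transition state. The other end carries a charge of -0.37 e on C6 at the reactant end of the path and a charge of -0.36 e on C6 at the transition state.

Now the height of the climb. Unless the sentence names something else, read every energy as electronic energy at ωB97M-V/def2-TZVP on geometries from B3LYP-D3(BJ)/def2-SVP in the gas phase and every barrier as measured from the minimum at the reactant end of the path. The calculation gives a barrier of 7.6 kcal/mol above the minimum at the reactant end of the path, in electronic energy at ωB97M-V/def2-TZVP//B3LYP-D3(BJ)/def2-SVP in the gas phase. And where does the step end? The ring product comes with a reaction energy of -51.2 kcal/mol between the minima at the two ends of the path, in electronic energy at ωB97M-V/def2-TZVP//B3LYP-D3(BJ)/def2-SVP in the gas phase.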